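In the step `FC(F)(F)[C@@H:2]([CH:7]=[CH2:4])[CH2:8][C:9](c1ccccc1)=[CH2:6]>>FC(F)(F)/[CH:2]=[CH:7]/[CH2:4][CH2:6][C:9](c1ccccc1)=[CH2:8]`, the bond C4-C6 has to be made and the bond C2-C8 has to be broken. C2 carries the trifluoromethyl group and a vinyl group, whose double bond joins C7 and C4. C8 is the methylene carbon between C2 and C9, and C9 carries the phenyl group and the methylene end C6. The two terminal alkene carbons C4 and C6 are the atoms that have to meet. Along the chain, C7-C2 rises to a double bond and C8-C9 rises to a double bond, while C4-C7 drops to a single bond and C9-C6 drops to a single bond. The step drawn here, read from left to right, is a Cope rearrangement.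

At the saddle point the reacting atoms C2, C7, C4, C6, C9 and C8 form a ring of six atoms, a chair. This saddle point and the minima on both sides were optimised at B3LYP-D3(BJ)/def2-SVP in the gas phase, and every other level here is a single point on those geometries. How much energy does it take to reach the saddle point, how far does that number differ from level to level, and how do the two sides of the step compare?

What follows is electronic energy at B3LYP-D3(BJ)/def2-SVP in the gas phase wherever nothing else is named, with each barrier counted from the reactant at its lowest located minimum. The geometry's own level gives a barrier of 30.2 kcal/mol in electronic energy above the reactant at its lowest located minimum at B3LYP-D3(BJ)/def2-SVP in the gas phase. On those geometries, with the dispersion term left off, the calculation comes to a barrier of 31.0 kcal/mol in electronic energy above the reactant at its lowest located minimum at B3LYP/def2-SVP//B3LYP-D3(BJ)/def2-SVP in the gas phase. Of the two remaining levels on those geometries, one gives a barrier of 32.1 kcal/mol in electronic energy above the reactant at its lowest located minimum at M06-2X/6-31G(d)//B3LYP-D3(BJ)/def2-SVP in the gas phase. The other gives a barrier of 33.7 kcal/mol in electronic energy above the reactant at its lowest located minimum at M06-2X/6-311+G(d,p)//B3LYP-D3(BJ)/def2-SVP in the gas phase.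

Now the two sides of the step. For reactant and product, the geometry's own level gives a -0.2 kcal/mol reaction energy in electronic energy between the separate, relaxed molecules of the two sides at B3LYP-D3(BJ)/def2-SVP in the gas phase. On the same geometries, with the dispersion term left off, the calculation gives a -0.3 kcal/mol reaction energy in electronic energy between the separate, relaxed molecules of the two sides at B3LYP/def2-SVP//B3LYP-D3(BJ)/def2-SVP in the gas phase. The next level on those geometries gives a 0.3 kcal/mol reaction energy in electronic energy between the separate, relaxed molecules of the two sides at M06-2X/6-31G(d)//B3LYP-D3(BJ)/def2-SVP in the gas phase. The last level on those geometries gives a 0.6 kcal/mol reaction energy in electronic energy between the separate, relaxed molecules of the two sides at M06-2X/6-311+G(d,p)//B3LYP-D3(BJ)/def2-SVP in the gas phase.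

How large is each shift of the barrier against the geometry's own level? For the dispersion term, at B3LYP-D3(BJ)/def2-SVP, in electronic energy, the D3(BJ) dispersion term moves the barrier, counted from the reactant at its lowest located minimum, by 0.8 kcal/mol, which counts as about the same. Turning to the next level, set against B3LYP-D3(BJ)/def2-SVP, M06-2X/6-31G(d)//B3LYP-D3(BJ)/def2-SVP raises the barrier, counted from the reactant at its lowest located minimum, by 1.9 kcal/mol, both in electronic energy in the gas phase. For the remaining level, set against B3LYP-D3(BJ)/def2-SVP, M06-2X/6-311+G(d,p)//B3LYP-D3(BJ)/def2-SVP raises the barrier, counted from the reactant at its lowest located minimum, by 3.5 kcal/mol, both in electronic energy in the gas phase.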